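`CC(C)[C:4]([O:2][CH2:7][CH:9]=[CH2:8])=[CH2:3]`

Which groups sit on the reacting atoms? An isopropyl group sits on C4, and the allyl group sits on O2, in the step `CC(C)[C:4]([O:2][CH2:7][CH:9]=[CH2:8])=[CH2:3]>>CC(C)[C:4](=[O:2])[CH2:3][CH2:8][CH:9]=[CH2:7]`. The step drawn here, read from left to right, is a Claisen-type [3,3]-sigmatropic rearrangement of an allyl vinyl or allyl aryl ether, sulfide or amine.

What is the reactant? It is an ether with two different carbon groups on O2. On one side stands C4, which carries the isopropyl group and a double bond to the methylene end C3. On the other side stands C7, a methylene group joined to C9. C9 bears one hydrogen and a double bond to the methylene end C8. The six atoms C3, C4, O2, C7, C9 and C8 make one open chain, with C3 and C8 at its two ends. The isopropyl group is the only substituent on this chain; C3, C7, C8 and C9 bear hydrogens alone.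

Which bonds change? C3-C8 forms and joins the two ends of the chain. O2-C7 breaks, so the oxygen parts from the allyl group. C4-O2 rises to a double bond, and C3-C4 drops to a single bond. C7-C9 rises to a double bond, and C9-C8 drops to a single bond.

What shape do the reacting atoms take on the way? At the saddle point, those six atoms form a ring of six atoms, in a chair.

What is new in the product? In `[CH2:7]=[CH:9][CH2:8][CH2:3][C:4](=[O:2])C(C)C`, C4 is the carbon of a ketone and still bears the isopropyl group. The new bond C3-C8 links two methylene groups, and C7 is now the methylene end of the chain.

Gas phase, electronic energies, barriers from the reactant at its lowest located minimum; the geometries come from B3LYP-D3(BJ)/def2-SVP.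

This step's barrier reads 33.6 kcal/mol at M06-2X/def2-TZVP and 33.2 kcal/mol at ωB97M-V/def2-TZVP, a move by -0.4 kcal/mol. Eight of ten of the 2,091 steps of its class computed alike show a move between -1.6 kcal/mol and -0.2 kcal/mol, with a median of -1.1 kcal/mol: this step lies inside that span. For a next step of this class computed alike: add the class's median to the barrier at M06-2X/def2-TZVP and allow for 0.9 kcal/mol: so near the sum came to the barrier at ωB97M-V/def2-TZVP in eight of ten or more of these steps. For this step the sum is 32.5 kcal/mol and the barrier at ωB97M-V/def2-TZVP 33.2 kcal/mol: 0.7 kcal/mol apart, within the allowance.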